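`C[C@H:6]1[CH2:7][C:4](c2ccncc2)=[N:3]1`

One bond has to be broken in this reaction, C7-C6, and no new link between two atoms has to be made: in the same step C7-C4 rises to a double bond, N3-C6 rises to a double bond, and C4-N3 drops to a single bond. The whole change is written `C[C@H:6]1[CH2:7][C:4](c2ccncc2)=[N:3]1>>C/[CH:6]=[N:3]\[C:4](c1ccncc1)=[CH2:7]`. The reactant, `C[C@H]1CC(c2ccncc2)=N1`, is a four-membered ring of three carbons and one nitrogen, with one double bond in the ring. Labelled, it is `C[C@H:6]1[CH2:7][C:4](c2ccncc2)=[N:3]1`. The ring runs from N3 to C4, on to C7 and C6, and back to N3. C4 is the ring carbon double-bonded to N3, and it carries a pyridine ring, attached through the carbon opposite the pyridine nitrogen. That pyridine nitrogen is a separate atom from N3, and the pyridine ring keeps all its bonds as drawn. C7 is the ring's methylene carbon, lying between C4 and C6. C6 carries a methyl group and one hydrogen, and it is the one stereocentre of the reactant. N3 carries no substituent.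

The product, `C=C(/N=C\C)c1ccncc1`, is an open chain, labelled `C/[CH:6]=[N:3]\[C:4](c1ccncc1)=[CH2:7]`. Its four chain atoms stand in the order C6, N3, C4, C7. At one end, C6 keeps its methyl group and its hydrogen and has ceased to be a stereocentre. At the other end, C7 is a terminal methylene carbon. Between them, C4 keeps the pyridine ring, and N3 remains free of substituents. No hydrogen moves. In the drawn product, the methyl group on C6 and the atom C4 on N3 stand on the same side of the double bond, the (Z) form.

A card of this reaction's class is counted over 35 reactions that we have computed ourselves, each with a path that joins its two ends; each is, as drawn, a four-electron ring opening of a 1-azetine; all of them are computed here along the path that forms the new stereogenic double bond in the (Z) form, start from a 2-methoxy-1-azetine with a group at position 4, a 2-phenyl-1-azetine with a group at position 4, a 4-methyl-1-azetine with a group at position 2 or a 1-azetine with a group at position 3, and have 11 to 15 non-hydrogen atoms in all. The level is ωB97M-V/def2-TZVP//B3LYP-D3(BJ)/def2-SVP in the gas phase, the energies are electronic, and a barrier counts from the minimum at the reactant end of the path. From 37.4 kcal/mol to 43.8 kcal/mol run the middle eight tenths of the card's barriers; the median of all is 41.9 kcal/mol. How far such an estimate carries, the members show: left out in turn and given the median of the others, they are missed by 1.8 kcal/mol on the mean; for 69% of them the estimate lies within two kcal/mol. The card's estimate for this reaction, made without it, comes to 42.0 kcal/mol. The barrier from the calculation itself is 41.5 kcal/mol. That lies inside the span of the card's middle eight tenths. At 0.5 kcal/mol too high, the estimate's miss is smaller than the card's mean error of 1.8 kcal/mol. At the saddle point, for C7-C6 the card's middle eight tenths run from 2.15 Å to 2.23 Å, the card's estimate is 2.16 Å, the calculated length 2.16 Å. Judged by how far the bond changes have come, the transition state is central.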